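Start at the reactant end of the path, where no bond has begun to change, and look at the whole step as drawn: `CC(C)(C)O/[CH:2]=[CH:3]\[O:6][CH2:7][C:8]#[CH:1]>>CC(C)(C)O[C@@H:2]([CH:1]=[C:8]=[CH2:7])[CH:3]=[O:6]`. The step drawn here, read from left to right, is a propargyl Claisen-type [3,3]-sigmatropic rearrangement to an allene.

What do you have on the left? One open chain, with no ring in it. Read it from the tert-butyl end. A tert-butoxy oxygen sits on C2, C2 is double-bonded to C3, and C3 carries O6. O6 carries the methylene carbon C7, C7 is joined to C8, and C8 is triple-bonded to C1. The chain therefore holds a carbon-carbon double bond with an oxygen on each of its two carbons, drawn with both oxygens on the same side, and a triple bond at its other end.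

And on the right? It is still one molecule, made of the same atoms. C2 now carries the tert-butoxy oxygen, one hydrogen, C3 and C1, and it is drawn as a stereocentre. C3 and O6 make up an aldehyde group. C1, C8 and C7 make up the allene, with C7 as its methylene end and C8 as its middle carbon.

Which bonds must change to take you from left to right? One bond forms and one breaks. C2-C1 forms, joining the two ends of the six-atom stretch. O6-C7 breaks. Four further bonds change their order. C3-O6 rises to a double bond. C2-C3 drops to a single bond. C7-C8 rises to a double bond. C8-C1 drops to a double bond.

What does the step bear at its reacting atoms? Go round them one at a time. C2 bears one hydrogen and the tert-butoxy group, whose oxygen is bonded straight to this reacting carbon. C3 bears one hydrogen, C7 bears two, C1 bears one, and C8 bears none. The tert-butoxy group is therefore the one substituent on these atoms, and it stands on a carbon of the forming bond. At the saddle point the six reacting atoms, C2, C3, O6, C7, C8 and C1, form a ring.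

Counted from the minimum at the reactant end of the path, the energies are electronic, at B3LYP-D3(BJ)/def2-SVP in the gas phase; how far a bond has come is measured by the share made of its change in Wiberg bond order from end to end of the path. The step has a barrier of 26.4 kcal/mol and a reaction energy of -20.3 kcal/mol. The saddle point in numbers: C2-C1 2.47 Å (bond order 0.20) and O6-C7 1.97 Å (bond order 0.41). On the mean the two forming and breaking bonds have come 39% of their way at the saddle point; the 190 steps of its class computed alike show a median of 38%, eight of ten between 35% and 41%: this step lies inside that span. Cut in two at their median reaction energy, -24.2 kcal/mol, these steps part so: the more downhill half has its saddle points at a median of 37%, the other half at 40%: in this class the bonds have come less far at the saddle points of the more downhill steps; this step is of the less downhill half. Three classes computed alike, in the order of their median reaction energies, each with that median and with the median of how far the bonds have come at its saddle points: a Curtius rearrangement, 222 steps: -47.6 kcal/mol, 34%; this step's class, 190 steps: -24.2 kcal/mol, 38%; a loss of dihydrogen from a cyclohexa-1,4-diene to an arene, 83 steps: -2.6 kcal/mol, 48%. On a next step of this step's class allow for 3 points to either side of the class's median: eight of ten or more of its steps lie within that; less far the more downhill that next step is. At the more reliable ωB97M-V/def2-TZVP the median reaction energy for the Curtius rearrangement would be about -56 kcal/mol in place of -47.6 kcal/mol.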